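`C/[C:7](O)=[C:3](/O)[C:5](N)=[O:2]`

The bonds to sort out are C7-O2, C3-C7, C3-C5 and C5-O2, all in this reaction: `C/[C:7](O)=[C:3](/O)[C:5](N)=[O:2]>>C[C:7]1(O)[O:2][C:5](N)=[C:3]1O`. In this step a carbon-oxygen bond forms, a carbon-carbon single bond becomes a double bond, a carbon-carbon double bond becomes a single bond and a carbon-oxygen double bond becomes a single bond; the steps of its class, steps that start from one molecule, taken from a public data set and computed anew, all share this pattern of bonds between the same elements. For the class it counts which bonds change and which of them share an atom, nothing else in the molecule; no member has more than 9 non-hydrogen atoms.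

Start with the reactant, a neutral open chain of four carbons with a methyl group at one end and a primary amide at the other. C7 carries the methyl group and a hydroxyl group and is double-bonded to C3. C3 carries the second hydroxyl group and is singly bonded to C5, the amide carbon. C5 carries the amino group and is double-bonded to O2, the carbonyl oxygen. The new bond is C7-O2, which joins the carbonyl oxygen to the methyl-bearing carbon of the enediol unit. C3-C7 drops to a single bond, C3-C5 rises to a double bond and C5-O2 drops to a single bond. At the saddle point, C7, O2, C5 and C3 form a ring of four atoms. The product is a four-membered ring closed through O2: C7 bears the methyl group, the hydroxyl group and the ring oxygen, C5 bears the amino group and the ring oxygen, and C3 bears its hydroxyl group.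

The geometries come from B3LYP-D3(BJ)/def2-SVP; the barriers, electronic energies in the gas phase, count from the minimum at the reactant end of the path. This step's barrier reads 57.2 kcal/mol at B3LYP-D3(BJ)/def2-SVP and 54.3 kcal/mol at ωB97M-V/def2-TZVP, a move by -2.9 kcal/mol. Among the 123 steps of its class computed alike the median move is -2.1 kcal/mol; between -4.3 kcal/mol and -0.6 kcal/mol lie eight of ten: this step lies inside that span. A median move of -2.1 kcal/mol is less than the scatter around it: the allowance counts for more than the median; the barrier at ωB97M-V/def2-TZVP of a next step computed alike is estimated by its barrier at B3LYP-D3(BJ)/def2-SVP with the class's median added, give or take 2.2 kcal/mol: eight of ten or more of the counted steps lay inside. If nothing is added, this step's barrier at B3LYP-D3(BJ)/def2-SVP is 2.9 kcal/mol off the one at ωB97M-V/def2-TZVP; the sum with the median, 55.1 kcal/mol, is 0.8 kcal/mol off, within the allowance. The 123 steps counted include this step.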